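Start with the groups beside the turning bond, and read them off each drawing before you think about any motion. Here is case A: `c12C(=O)C[C@H](Oc2cc(cc1)[OH:3])[c:4]1[c:10](-[c:9]2[cH:7]ccc[c:8]2[C@@H:6]2CC(=O)c3c(O2)cc(cc3)[OH:5])[cH:1]ccc1`. Around C9-C10 of case A, C4 bears a branched alkyl carbon, C1 bears a hydrogen, C8 bears a branched alkyl carbon and C7 bears a hydrogen. Both of those branched carbons belong to rings that hold an oxygen and a ketone, and each such ring is fused to an outer benzene ring with a hydroxyl group. H3 sits on the hydroxyl of one outer ring, and O5 is the hydroxyl oxygen of the other. The neural network potential OrbMol v2 produced structures and energies. Now look at case B: `C1C(C1)[n:17]1[c:16](-[c:13]2[c:12](ncn[cH:15]2)[CH:14]2CC2)[n:11]c2c1cc(c(F)c2)F`. Around C13-C16 of case B, N17 bears a branched alkyl carbon, N11 is bare, C12 bears a branched alkyl carbon and C15 bears a hydrogen. C13 belongs to a pyrimidine ring, C16 to a benzimidazole whose benzene ring carries fluorines, and each of the branched carbons is the corner of a cyclopropyl ring. H14 is the hydrogen on the cyclopropyl carbon attached to C12. Last comes case C: `c1cn2c([n:23][c:24](-[c:21]3[cH:18]cc(Cl)c([c:25]3Cl)Cl)[c:20]2C2C(=C(C)NC(C)=[C:19]2C(OCC)=O)C(=O)OCC)s1`. Around C24-C21 of case C, C20 bears a branched alkyl carbon, N23 is bare, C25 bears a chlorine and C18 bears a hydrogen. The branched carbon on C20 is the ring carbon of a dihydropyridine that holds ethyl ester groups, one of them on C19. C24 belongs to an imidazole ring fused to a thiazole ring, and C21 to a benzene ring that carries chlorines. Keep those labels in mind, for you will need them as the rings pass. The step, each time, is a biaryl-type turn through the plane. What do you meet as one ring sweeps past the other? At the saddle point C8 of case A faces C1 and C7 faces C4. The twist of one ring against the other of case A reads 4° at the saddle, against about 75° in the first minimum and about 70° in the second minimum. Where C8 of case A passes C1, the nearest approach is H6···H1 at 1.63 Å. Watch the outer hydroxyl groups as well. The distance H3···O5 of case A reads 16.7 Å at the saddle, against 2.0 Å in the first minimum and 16.3 Å in the second minimum. And in case B, what faces what? In the flat form of case B C12 lines up with N11, and C15 with N17. The twist of one ring against the other of case B is about 55° in the first minimum, 13° in the transition state and about 50° in the second minimum. Where C12 of case B passes N11, H14···N11 closes to 2.13 Å in the transition structure. And case C? In the flat form of case C C20 lines up with C18, and N23 with C25. The twist of one ring against the other of case C is about 90° in the first minimum, 2° in the transition state and about 90° in the second minimum. Where C20 of case C passes C18, the nearest approach is C19···H18 at 2.38 Å. Behind every energy below stands a further fact. The potential was built to copy ωB97M-V in def2-TZVPD. How do the barriers rank? Gas-phase electronic energy is meant, measured from the first minimum. Your first figure is a 31.0 kcal/mol barrier for case A. A single starting conformer stands behind each barrier. Counted from the start, the final form of case A is 6.2 kcal/mol higher. Then comes a saddle point 8.7 kcal/mol above the start for case B. The end of case B lies at 0.6 kcal/mol against the start, which counts as level. A single way over the top was located in each molecule, and more may exist. Last you reach a climb of 14.6 kcal/mol to the saddle point for case C. The end of case C lies at 0.1 kcal/mol against the start, which counts as level. From the lowest barrier to the highest the order is case B, case C, case A. Now glance back at the drawings, at the fluorines of case B, the ester groups of case C and the outer hydroxyl rings of case A. The molecules differ in more than the groups beside the axis.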